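What has to be made and what has to be lost in `CC(=O)[C:8]([CH:4]=[CH2:2])=[CH2:6].FC[CH:7]=[O:1]>>CC(=O)[C:8]1=[CH:4][CH2:2][O:1][C@H:7](CF)[CH2:6]1`? Two bonds form, C6-C7 and C2-O1. C7-O1 drops to a single bond, C6-C8 drops to a single bond, C4-C2 drops to a single bond, and C8-C4 rises to a double bond. In the drawn product, C8, C4, C2, O1, C7 and C6 make up a six-membered ring, with the acetyl group on C8 and the fluoromethyl group on C7.

As drawn, from left to right, this step is a hetero-Diels-Alder reaction of a diene with a heterodienophile.

Before trusting any energy, a sceptic asks where the structures come from. The saddle point and the minima on both sides were optimised at B3LYP-D3(BJ)/def2-SVP in the gas phase. At that saddle point the reacting atoms form a ring of six atoms, and its shape is endo. Every other level named below is a single point on those structures.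

What is still open? How high does the saddle point stand, what separates the two sides in energy, and how far does each answer depend on the level?

Unless something else is named, an energy here is an electronic energy at B3LYP-D3(BJ)/def2-SVP in the gas phase and a barrier is counted from the separated molecules. The climb on the geometry's own level is a barrier that comes to 11.5 kcal/mol above the separated molecules, in electronic energy at B3LYP-D3(BJ)/def2-SVP in the gas phase. For the two sides, the calculation has a reaction energy that comes to -35.0 kcal/mol between the separate, relaxed molecules of the two sides, in electronic energy at B3LYP-D3(BJ)/def2-SVP in the gas phase.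

What becomes of these numbers when only the basis set changes? The test is B3LYP-D3(BJ)/def2-TZVP, and the step now shows a barrier that comes to 16.7 kcal/mol above the separated molecules, in electronic energy at B3LYP-D3(BJ)/def2-TZVP//B3LYP-D3(BJ)/def2-SVP in the gas phase. Its two sides stand at a reaction energy that comes to -28.1 kcal/mol between the separate, relaxed molecules of the two sides, in electronic energy at B3LYP-D3(BJ)/def2-TZVP//B3LYP-D3(BJ)/def2-SVP in the gas phase. From B3LYP-D3(BJ)/def2-SVP to B3LYP-D3(BJ)/def2-TZVP//B3LYP-D3(BJ)/def2-SVP the barrier, counted from the separated molecules, rises by 5.2 kcal/mol; both barriers are in electronic energy in the gas phase.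

And with a different functional and a different basis set at once? That is the case of M06-2X/6-311+G(d,p), which yields a barrier that comes to 17.1 kcal/mol above the separated molecules, in electronic energy at M06-2X/6-311+G(d,p)//B3LYP-D3(BJ)/def2-SVP in the gas phase. The same single points provide a reaction energy that comes to -36.3 kcal/mol between the separate, relaxed molecules of the two sides, in electronic energy at M06-2X/6-311+G(d,p)//B3LYP-D3(BJ)/def2-SVP in the gas phase. From B3LYP-D3(BJ)/def2-SVP to M06-2X/6-311+G(d,p)//B3LYP-D3(BJ)/def2-SVP the barrier, counted from the separated molecules, rises by 5.6 kcal/mol; both barriers are in electronic energy in the gas phase.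

One case remains to be asked about: what if the basis set stays that of the geometry's own level and only the functional changes? Here ωB97X-D/def2-SVP brings a barrier that comes to 15.4 kcal/mol above the separated molecules, in electronic energy at ωB97X-D/def2-SVP//B3LYP-D3(BJ)/def2-SVP in the gas phase. Between the two sides it has a reaction energy that comes to -40.4 kcal/mol between the separate, relaxed molecules of the two sides, in electronic energy at ωB97X-D/def2-SVP//B3LYP-D3(BJ)/def2-SVP in the gas phase. From B3LYP-D3(BJ)/def2-SVP to ωB97X-D/def2-SVP//B3LYP-D3(BJ)/def2-SVP the barrier, counted from the separated molecules, rises by 3.9 kcal/mol; both barriers are in electronic energy in the gas phase.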